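Start with the two partners as drawn. The first, `C=C[C:3]#[N+:1][O-:2]`, is a nitrile oxide: carbon C3 is triply bonded to N1, N1 carries the formal positive charge, and O2 at the end carries the negative one. A vinyl group sits on C3. The second partner, `COC(=O)[C:8](CO)=[CH2:9]`, is an alkene whose two ends are dressed very differently. C8 holds both a methyl ester group and a hydroxymethyl group and has no hydrogen of its own. C9 is a plain methylene end.

The product, `C=C[C:3]1=[N:1][O:2][CH2:9][C@@:8]1(CO)C(=O)OC`, is a five-membered ring made of C3, N1, O2, C9 and C8. Reading the ring against the starting materials tells what has to happen. C3-C8 forms, and it turns C8 into a carbon with four carbon neighbours. O2-C9 forms at the methylene end. The triple bond C3-N1 drops to a double bond. The alkene bond C8-C9 drops to a single bond. The vinyl group on C3, the ester and the hydroxymethyl group are carried through as they were drawn.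

That leaves three questions for the calculation. How do the two new bonds, one to a carbon with two substituents and one to a bare methylene, change along the path relative to each other? Where on that path is the top? And how high is it?

Two conventions are needed to walk the path. On the bonds, bond orders are Wiberg bond orders in the IAO basis. On the energies, the level is B3LYP-D3(BJ)/def2-SVP in the gas phase and the energies are given in electronic energy, unless something else is named; a barrier is counted from the complex of the two partners.

The place to look on the way up is the pair of gaps between the partners, carbon to carbon on one side and oxygen to carbon on the other. 27% into the stretch of the path in which the bonds change, the electronic energy at B3LYP-D3(BJ)/def2-SVP in the gas phase stands at 14.4 kcal/mol above the complex of the two partners; C3-C8 is 2.43 Å long (bond order 0.13), O2-C9 is 2.26 Å long (0.18).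

Next comes the location of the top itself, with the five reacting atoms arranged as a ring and the ester carbonyl s-trans to the C8-C9 double bond: the transition state lies at 41% of the stretch of the path in which the bonds change. The computed height there is a barrier of 16.4 kcal/mol in electronic energy above the complex of the two partners at B3LYP-D3(BJ)/def2-SVP in the gas phase. A single-point energy on the same geometry yields a barrier of 18.2 kcal/mol in electronic energy above the complex of the two partners at ωB97M-V/def2-TZVP//B3LYP-D3(BJ)/def2-SVP in the gas phase.

Beyond the top, the thing to watch is the same pair of contacts as they settle into ring bonds, and where the energy stands once they have. 97% into the stretch of the path in which the bonds change, the electronic energy at B3LYP-D3(BJ)/def2-SVP in the gas phase stands at 20.4 kcal/mol below the complex of the two partners; C3-C8 is 1.67 Å long (bond order 0.87), O2-C9 is 1.54 Å long (0.88).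

What remains is the question of how the two closures are timed, given how unlike the two alkene ends are. Followed over the whole course, along the path O2-C9 and C3-C8 change together.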